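What does exchanging one group on the amine nitrogen of the cyano partner do to the barrier and the transition state of this ring formation? The single change is the group on that nitrogen: `CCN(C)C#N` carries ethyl and `CN(C#N)c1ccc(C(F)(F)F)cc1` carries 4-(trifluoromethyl)phenyl, each beside a methyl group. Both meet the same partner, `N#CC#[N+][O-]`. Drawn for the 4-(trifluoromethyl)phenyl member, the reaction is `N#C[C:2]#[N+:6][O-:8].CN(c1ccc(C(F)(F)F)cc1)[C:5]#[N:1]>>CN(c1ccc(C(F)(F)F)cc1)[c:5]1[o:8][n:6][c:2](C#N)[n:1]1`. Two bonds form, C2-N1 and O8-C5, and C5, O8, N6, C2 and N1 end up in a five-membered ring. The changed group stands on the nitrogen bonded to C5, and that nitrogen forms and breaks no bond here. How high is the barrier in each member? What does each transition state look like, bond by bond? Where does each member end?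

Throughout, energies are given in electronic energy at ωB97M-V/def2-TZVP//B3LYP-D3(BJ)/def2-SVP in the gas phase and a barrier is counted from the separated molecules, unless something else is named. In the calculation, going from the ethyl member to the 4-(trifluoromethyl)phenyl member raises the barrier in electronic energy above the separated molecules at ωB97M-V/def2-TZVP//B3LYP-D3(BJ)/def2-SVP in the gas phase by 1.9 kcal/mol, from 12.3 kcal/mol to 14.2 kcal/mol. Next to that, the barrier in electronic energy above the separated molecules at B3LYP-D3(BJ)/def2-SVP in the gas phase for the 4-(trifluoromethyl)phenyl member, 11.5 kcal/mol, is higher than that for the ethyl member, 9.5 kcal/mol.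

Now the transition states. C5 is the reacting atom bonded to the nitrogen with the changed group. The bond to ask about next is O8-C5, the new bond at that carbon. How long is it in each member? For this bond, O8-C5 at the transition state of the ethyl member, 2.58 Å, is longer than that bond at the transition state of the 4-(trifluoromethyl)phenyl member, 2.47 Å. The other new bond, C2-N1, joins N1 to C2 of the partner, and the progress of both bonds comes next. For that progress, by bond order is meant the Wiberg bond order in the IAO basis, at B3LYP-D3(BJ)/def2-SVP. Side by side, the two members are about the same in the C2-N1 distance, the share of its change in bond order that C2-N1 has made and the share of its change in bond order that O8-C5 has made, all at the transition state. Along the path as a whole, the transition state is early in both members.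

The step closes at `CCN(C)[c:5]1[n:1][c:2](C#N)[n:6][o:8]1` and `CN(c1ccc(C(F)(F)F)cc1)[c:5]1[n:1][c:2](C#N)[n:6][o:8]1`, each with the new ring carrying the cyano group on C2. For these two products, the reaction energy in electronic energy between the separate, relaxed molecules of the two sides at ωB97M-V/def2-TZVP//B3LYP-D3(BJ)/def2-SVP in the gas phase for the 4-(trifluoromethyl)phenyl member, -64.7 kcal/mol, is higher than that for the ethyl member, -70.1 kcal/mol.

Does the O8-C5 distance at the transition state go along with the barrier in this pair?

In this pair the lower barrier in electronic energy above the separated molecules at ωB97M-V/def2-TZVP//B3LYP-D3(BJ)/def2-SVP in the gas phase goes with the longer O8-C5 distance at the transition state.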